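Which bonds are made and broken, and at which labelled atoms, in `N#CC[C:4]#[N+:1][S-:6].C1C[C:3](=[O:9])CCO1>>N#CC[C:4]1=[N:1][S:6][O:9][C:3]12CCOCC2`?

As drawn, from left to right, this step is a 1,3-dipolar cycloaddition of a nitrile sulfide to a carbonyl group. This way round is one of two ways in which these two partners could add; calculation alone does not settle which way such partners take in an experiment.

Two bonds form, C4-C3 and S6-O9, and no bond between two atoms is lost outright. The other changes lie in multiple bonds: C4-N1 is a triple bond on the left and drops to a double bond on the right, and C3-O9 drops to a single bond. Take the left side one molecule at a time. The nitrile sulfide is an open chain: a cyano group, a methylene carbon, then C4, N1 and S6 in a row. N1 carries a formal positive charge, and S6, at the end of the chain, a formal negative charge. C4 thus bears a cyanomethyl group. The ketone is a six-membered ring of five carbons and one oxygen. C3 is its carbonyl carbon and O9 the carbonyl oxygen, and the ring oxygen stands across the ring from C3. Both ring neighbours of C3 are methylene groups. The right side is a single, uncharged molecule with a new five-membered ring, running C4, N1, S6, O9, C3 and back to C4. C3 is the one atom shared by this ring and the six-membered ring.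

By reaction energy is meant the difference between the separate, relaxed molecules of the two sides; electronic energies in the gas phase are used throughout; both levels are run on one set of geometries, from B3LYP-D3(BJ)/def2-SVP. From B3LYP/def2-SVP to B3LYP-D3(BJ)/def2-SVP this step's reaction energy goes from -10.6 kcal/mol to -20.3 kcal/mol: a shift of -9.7 kcal/mol. Among the 63 steps counted for this class, the shift has its median at -7.3 kcal/mol; -9.4 kcal/mol to -5.6 kcal/mol holds eight of ten; not among those counted, this step lies under that span. As to a further step of the class, take 7.3 kcal/mol off the value at B3LYP/def2-SVP, and the result estimates its reaction energy at B3LYP-D3(BJ)/def2-SVP, usually to within 2.1 kcal/mol (how far the span above reaches from its median); such a margin covers the move from one level to the other and says nothing of the error left at the second. For this step the rule yields -10.6 kcal/mol less 7.3 kcal/mol, that is -17.9 kcal/mol; at B3LYP-D3(BJ)/def2-SVP the calculation gives -20.3 kcal/mol, 2.4 kcal/mol away, outside the margin.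

How often such an estimate holds was counted on some computed cases of the class; for further cases it may hold less often.

For steps of this kind the more reliable ωB97M-V/def2-TZVP puts the reaction energy about 10 kcal/mol lower than B3LYP-D3(BJ)/def2-SVP does, which would make it about -30 kcal/mol for this step.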